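The bonds that have to be made and broken can all be read from the labelled reaction: `CC(=O)OCc1ccc(-[n:6]2[n:9][n:2][c:1](C)[n:8]2)cc1>>CC(=O)OCc1ccc([N-:6][N+:8]#[C:1]C)cc1.[N:9]#[N:2]`. As drawn, from left to right, this step is a loss of dinitrogen from a 2,5-disubstituted tetrazole to a nitrile imine.

Start with the ring. It has five atoms, four nitrogens and one carbon, and walking round it gives N6, N9, N2, C1, N8 and back to N6. Two bonds of that ring have to break: C1-N2 breaks at the carbon, and N6-N9 breaks at the nitrogen that carries the aryl group. Cutting those two takes a pair of atoms out of the ring, N9 and N2, which were already joined to each other. That pair leaves as dinitrogen, and N9-N2 ends as the triple bond of that small molecule. No bond forms between atoms that were apart in the reactant. What remains is an open chain of three atoms, running N6, N8, C1. C1-N8 is drawn as a triple bond in the product, where N8 carries a formal positive charge and N6 a formal negative charge.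

Now for what sits on those atoms. C1 bears a methyl group, both in the ring and in the chain, where the methyl stands on the carbon end of the triple bond. N6 bears a benzene ring, and that link stays in place through the step. N2, N8 and N9 carry no substituent at all: each is a bare ring nitrogen. N8 is the neighbour of both C1 and N6, and N2 is the neighbour of C1 on the other side. The benzene ring has a second substituent, para to N6: a methylene group, tied through oxygen to an acetyl group, which makes the other end of the molecule an acetate ester. None of the bonds of that ester group changes, and it appears unaltered in the product.

Where on the path does the saddle point lie, how far have C1-N2 and N6-N9 gone there, and where does this step stand among others of its class?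

Energies are electronic, at B3LYP-D3(BJ)/def2-SVP in the gas phase, counted from the minimum at the reactant end of the path; how far a bond has come means the share made of its change in Wiberg bond order between the path's two ends. The step has a barrier of 38.9 kcal/mol and a reaction energy of +17.9 kcal/mol. The saddle point in numbers: C1-N2 1.78 Å (bond order 0.54) and N6-N9 2.19 Å (bond order 0.31). There the two breaking bonds have come 68% of their way on the mean; in its class, 74 steps computed alike, the median is 68% and eight of ten lie between 67% and 71%: this step lies at that median. Halved at the median of their reaction energies, +20.4 kcal/mol, these steps show a median of 68% at the saddle points of the less uphill half and of 69% in the other half: within a point of each other: in this class the two halves do not part; this step is of the less uphill half. The 87 classes computed alike, cut in three by their median reaction energies: in the most downhill third (-107.9 kcal/mol to -31.5 kcal/mol) the classes' saddle points lie at a median of 27%, in the middle third at 39%, in the third at the uphill end (-9.5 kcal/mol to +39.7 kcal/mol) at 51%; this step's class, at +20.4 kcal/mol, is of the last third; for related steps textbooks know this direction, the more downhill the earlier the saddle point, as the Hammond postulate. On a next step of this step's class allow for 3 points to either side of the class's median: eight of ten or more of its steps lie within that.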